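The cyclopentyl member is drawn as `C1CCC([C:3]([CH:2]=[C:8]=[O:9])=[O:10])C1.C[C:4]#[CH:7]>>C[c:4]1[c:8](=[O:9])[cH:2][c:3](C2CCCC2)[o:10][cH:7]1`, and the pentafluorophenyl member as `Fc1c(F)c(F)c([C:3]([CH:2]=[C:8]=[O:9])=[O:10])c(F)c1F.C[C:4]#[CH:7]>>C[c:4]1[c:8](=[O:9])[cH:2][c:3](-c2c(F)c(F)c(F)c(F)c2F)[o:10][cH:7]1`. Each of the two reactions drawn here, read from left to right, is a [4+2] cycloaddition of an alpha-oxoketene with an alkyne to a 4H-pyran-4-one. What stays the same in the cyclopentyl member and the pentafluorophenyl member is the whole reacting frame. The alkyne partner in each is propyne, `C[C:4]#[CH:7]`, with a methyl group on C4 and a hydrogen on the terminal carbon C7. The other partner carries a ketene unit that runs from C2 through C8 to O9; C2 is bonded to C3, a ketone carbon whose oxygen is O10. Two new bonds form: O10-C7 and C8-C4. No bond breaks outright. O10-C3 drops to a single bond, C3-C2 rises to a double bond, and C2-C8 drops to a single bond. The C7-C4 triple bond becomes a double bond. The one group that is changed stands on C3. In the cyclopentyl member it is a saturated ring of five carbons; in the pentafluorophenyl member it is a benzene ring with a fluorine on each of its five free ring positions. C3 forms neither of the new bonds, and it stands next to O10, one end of O10-C7. The products are `Cc1coc(C2CCCC2)cc1=O` and `Cc1coc(-c2c(F)c(F)c(F)c(F)c2F)cc1=O`: each is a six-membered ring of five carbons and one oxygen, with a ketone group in the ring, a methyl group beside that ketone, and the changed group on a ring carbon beside the ring oxygen. One set of geometries, from the gas phase, serves both media; the two barriers have the same kind of zero: the separated molecules; which barrier is the lower is said only for gaps over 1.0 kcal/mol; every barrier below is an electronic energy at B3LYP-D3(BJ)/def2-SVP. For the cyclopentyl member the barrier in the gas phase is 18.1 kcal/mol, for the pentafluorophenyl member it is 15.6 kcal/mol, a gap of 2.5 kcal/mol with the pentafluorophenyl member as the lower. The cyclopentyl member comes to a barrier of 21.1 kcal/mol in a conductor-like polarizable continuum model of acetonitrile, the pentafluorophenyl member to one of 18.6 kcal/mol; the pentafluorophenyl member's is the lower by 2.5 kcal/mol. The cyclopentyl member's barrier moves by +3.0 kcal/mol from the gas phase to the conductor-like model of acetonitrile, the pentafluorophenyl member's by +3.0 kcal/mol; the gap, the pentafluorophenyl member's barrier less the cyclopentyl member's, stays at -2.5 kcal/mol: unchanged to the tenth. With 301 pairs of 218 reactions of this class counted, the median size of a barrier's move is 2.6 kcal/mol, that of a gap's move 0.4 kcal/mol; 0.7 kcal/mol or less is the move of eight gaps in ten; of the 196 pairs with a called gap in the gas phase the order is the same in the conductor-like model of acetonitrile for 170, the other way round for 2 and too close to call for 24; this pair is among those counted. If a further pair of this class is in question, carry the gap over from the gas phase to the conductor-like model of acetonitrile unchanged and allow 0.7 kcal/mol, which covers eight cases of ten; the barriers themselves move at least twice as far: 2.6 kcal/mol in the median against 0.4 kcal/mol; what is counted is what the change of medium does to a pair's gap, not the error of the continuum model. This pair's gap moves by 0.0 kcal/mol, within the allowance of 0.7 kcal/mol; and the order stands: the lower barrier is the pentafluorophenyl member's in the gas phase and in the conductor-like model of acetonitrile.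

How often such an estimate holds was counted on some computed cases of the class; for further cases it may hold less often.

Outside that comparison, on the same geometries, the more reliable ωB97M-V/def2-TZVP gives gas-phase barriers of 25.8 kcal/mol for the cyclopentyl member and 23.4 kcal/mol for the pentafluorophenyl member.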